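The bonds to account for in `COC(OC)[C:3](=[CH2:8])[CH2:1][S@@:2](C)=[O:5]>>COC(OC)[C:3]([CH2:8][O:5][S:2]C)=[CH2:1]` are C8-O5, which forms, and C1-S2, which breaks. The step drawn here, read from left to right, is a [2,3]-sigmatropic rearrangement of an allylic sulfoxide or selenoxide (the Mislow-Evans type). The reactant is an allyl methyl sulfoxide. Its sulfur, S2, carries a methyl group, the oxygen O5 and the methylene carbon C1, and it is drawn with a defined configuration. C1 is joined to C3, which is double-bonded to the terminal methylene C8. C3 also bears an acetal carbon with one hydrogen and two methoxy groups. In the product, C3-C1 rises to a double bond and C8-C3 drops to a single bond. S2-O5 drops to a single bond as well. The product is a methyl sulfenate ester: S2 has two neighbours, O5 and the methyl group, and carries no stereo mark as drawn. C1, bonded to sulfur in the reactant, is a terminal methylene in the product, and C8 is an oxygen-bearing methylene. At the saddle point the reacting atoms C1, S2, O5, C8 and C3 form a ring of five atoms. Every structure stays as optimised in the gas phase; a solvent model changes the energy alone; one level serves throughout, B3LYP-D3(BJ)/def2-SVP, and the energies are electronic; the zero of every barrier is the reactant at its lowest located minimum. For this step a barrier of 12.7 kcal/mol in the gas phase stands beside one of 15.5 kcal/mol in a conductor-like polarizable continuum model of acetonitrile: a change of +2.8 kcal/mol. Across the 157 steps counted in this class, the shifts centre on a median of +2.8 kcal/mol, with eight of ten inside +1.9 kcal/mol to +3.4 kcal/mol; this step, itself counted, lies within that span. Where a further step of this class comes in, the estimate of the barrier in the conductor-like model of acetonitrile is the value in the gas phase plus 2.8 kcal/mol, the margin being 0.9 kcal/mol, the span's greatest distance from the median; what the margin covers is the shift's spread among the counted steps, not a model's error. Put to this step, the rule gives 12.7 kcal/mol plus 2.8 kcal/mol, or 15.5 kcal/mol: to the tenth the barrier computed in the conductor-like model of acetonitrile; had nothing been added, 2.8 kcal/mol would lie between the two. This step's gas-phase barrier is better taken from ωB97M-V/def2-TZVP, which on the same geometries gives 25.1 kcal/mol.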